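Student: Looking at `c1cccc2c1O[C@H](COc1ccc(C(n3c4c(cc(cc4)F)[c:9](c3C)[CH2:7])=O)cc1C)CN2C.c1cccc(S(=O)(=O)[CH:5]=[CH2:1])c1>>c1c(ccc(c1C)OC[C@H]1Oc2ccccc2N(C1)C)C(n1c([c:9]([CH2:7][CH2:1][CH:5]S(c2ccccc2)(=O)=O)c2c1ccc(c2)F)C)=O`, what is the barrier, and how long is C7-C1 at the transition state?

Tutor: The forecaster pictured the radical on C7 as strongly delocalised and benzyl-like, with its spin spreading into the indole ring through C9. The step is an addition of a carbon radical to an alkene that bears an acceptor group. In the drawn product, C7 is bonded to C1, and C5 bears the sulfonyl group and the unpaired electron.

The forecaster reasoned that the substrate radical would stay fairly nucleophilic despite the acyl group on the ring nitrogen. It expected a good match with an alkene made electron-poor by the sulfonyl group, and polar assistance should lower the barrier. Attack at the unsubstituted terminal carbon C1 should add no further cost. Against this, the forecaster argued that the addition would sacrifice the stabilisation of the delocalised substrate radical. It reasoned that the sulfonyl group would give the product radical only modest stabilisation, so the intrinsic barrier should sit above that of a simple alkyl radical. The forecaster concluded that the step should be only moderately exothermic.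

The forecaster assumed that the two partners would be well bound to each other, with the large aromatic substrate able to stack with the phenyl ring and contact the sulfonyl oxygens. It expected part of that binding to be lost at the transition state, and that loss should raise the barrier. The forecaster inferred a fairly early transition state from the moderate energy release, with a long forming bond C7-C1.

Now let us turn to the calculation. The neural network potential OrbMol v2 produced energies and coordinates. For the energies, barriers start from the complex of the two partners, as gas-phase electronic energy. The addition faces a 13.5 kcal/mol barrier. The blind forecast of 12.0 kcal/mol for the barrier lies 1.5 kcal/mol under the calculated value. For the step as a whole, the calculation shows a -8.9 kcal/mol reaction energy between the minima at either end. The start is one located arrangement of the partners, in one conformer, which need not be the lowest.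

Next comes the geometry, one bond at a time. As drawn, C1-C5 is the double bond of the alkene in the reactant and a single bond in the product. On the alkene side one finds C1-C5 of length 1.32 Å in the path's first minimum, C1-C5 at 1.36 Å in the transition state and C1-C5 at 1.48 Å at the path's end. On the substrate side the optimised structures have C9-C7 of length 1.39 Å at the start of the path, C9-C7 at 1.42 Å in the transition state and C9-C7 at 1.49 Å at the product end. That brings us to your second question. For the new bond, the calculation places C7-C1 at 1.55 Å in the path's last minimum and C7-C1 at 2.14 Å at the transition state. The guess of 2.30 Å for C7-C1 is 0.16 Å longer than the calculated value. The potential stands in for ωB97M-V with def2-TZVPD.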